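Reacting atoms and their neighbours, straight off the drawing: `[CH:7]#[N+:5][NH-:3].c1ccc([C:9]#[CH:1])nc1>>c1ccc(-[c:9]2[cH:7][n:5][nH:3][cH:1]2)nc1`. The step drawn here, read from left to right, is a 1,3-dipolar cycloaddition of a nitrile imine to an alkyne. The nitrile imine `[CH:7]#[N+:5][NH-:3]` is the bare parent: C7 carries one hydrogen, N3 carries one hydrogen, and no other group hangs on the chain C7, N5, N3. C7 is joined to N5 by a triple bond, N5 to N3 by a single bond. Formal charges as drawn: plus on N5, the central nitrogen, and minus on N3. The alkyne `[CH:1]#[C:9]c1ccccn1` is a terminal one. C1 carries one hydrogen. C9 carries the pyridine ring, attached through the ring carbon directly bonded to the ring nitrogen. That ring on C9 is the one substituent on any reacting atom of the two molecules.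

The labels pair the ends of the chain with the ends of the alkyne: C7 with C9, N3 with C1. Two bonds form, C7-C9 and N3-C1. Write the product ring with localised double bonds: the triple bond C7-N5 drops to a double bond, and the triple bond C9-C1 drops to a double bond. N5-N3 joins the same two nitrogens on both sides of the arrow. Nothing breaks, and the atoms of both molecules all end up in one product.

The product `c1ccc(-[c:9]2[cH:7][n:5][nH:3][cH:1]2)nc1` has one new ring, a pyrazole running C9, C7, N5, N3, C1. In it C7, C1 and N3 each bear a hydrogen, N5 bears none, C9 bears the pyridine ring, and the formal charges are gone.

B3LYP-D3(BJ)/def2-SVP, gas phase, for energies, geometries and harmonic frequencies alike; in this class two molecules meet at the saddle point, and both barriers count from the separated molecules. The energy that vibrations keep at absolute zero, the zero-point energy, differs between starting point and saddle point: that difference is added. 3.9 kcal/mol in electronic energy, 4.8 kcal/mol with zero-point energy: a correction of +0.9 kcal/mol. In the 108 reactions counted for this class the median correction is +0.8 kcal/mol, four in five from +0.5 kcal/mol to +1.1 kcal/mol. What to try on a further reaction of the class: add 0.8 kcal/mol, allow a margin of 0.3 kcal/mol; at least four cases in five stayed inside that. 3.9 kcal/mol plus 0.8 kcal/mol makes 4.7 kcal/mol; computed: 4.8 kcal/mol; the gap, 0.1 kcal/mol, lies inside the margin.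

How often such an estimate holds was counted on some computed cases of the class; for further cases it may hold less often.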